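`FC(F)(F)[C:7](/[CH:6]=[CH:9]\[CH:4]=[CH2:5])=[CH2:8]>>FC(F)(F)[C:7]1=[CH:6][CH:9]=[CH:4][CH2:5][CH2:8]1`

`CO[C:7](/[CH:6]=[CH:9]\[CH:4]=[CH2:5])=[CH2:8]>>CO[C:7]1=[CH:6][CH:9]=[CH:4][CH2:5][CH2:8]1`

Each of the two reactions drawn here, read from left to right, is a 6 pi electrocyclic ring closure.

In the trifluoromethyl member and the methoxy member alike, the same six carbons do the work, and they run in one chain: C5, C4, C9, C6, C7, C8. Each starting molecule is an open-chain triene, with double bonds drawn at C5-C4, C9-C6 and C7-C8. The chain ends, C5 and C8, are methylene carbons. One new bond forms, C5-C8, and it closes the chain into a ring. No bond breaks outright, but the double bonds shift: C5-C4, C9-C6 and C7-C8 each drop to a single bond, while C4-C9 and C6-C7 each rise to a double bond. The one change between the two reactions is the group on C7: the trifluoromethyl member carries a trifluoromethyl group there, joined through its carbon, and the methoxy member carries a methoxy group, joined through its oxygen. C7 is not an end of the new bond. It stands directly next to C8, which is one end, and its two chain bonds are among those that change. Each product is a six-membered ring with two double bonds in a row, a cyclohexadiene, with C5 and C8 as ring methylene carbons and the group still on C7.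

The numbers compared are electronic energies in the gas phase; both members' barriers are counted from the reactant at its lowest located minimum; gaps of 1.0 kcal/mol or less are left uncalled; each structure is the one optimised at B3LYP-D3(BJ)/def2-SVP, whatever the level of its energy.

For the trifluoromethyl member the barrier at B3LYP-D3(BJ)/def2-SVP is 24.0 kcal/mol, for the methoxy member it is 29.8 kcal/mol: the trifluoromethyl member has the lower barrier, by 5.8 kcal/mol.

At ωB97M-V/def2-TZVP the calculation gives 25.5 kcal/mol for the trifluoromethyl member and 32.2 kcal/mol for the methoxy member; between the two lies a gap of 6.7 kcal/mol, the trifluoromethyl member being the lower.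

The barriers move by +1.5 kcal/mol for the trifluoromethyl member and by +2.4 kcal/mol for the methoxy member between B3LYP-D3(BJ)/def2-SVP and ωB97M-V/def2-TZVP; with its sign, as the methoxy member's barrier less the trifluoromethyl member's, the gap reads +5.8 kcal/mol and then +6.7 kcal/mol: a move of 0.9 kcal/mol.

Among 108 counted pairs that 88 reactions of the class form, 2.4 kcal/mol is the median size of a barrier's move and 0.7 kcal/mol that of a gap's; eight of ten gaps move by 1.4 kcal/mol or less; where the gap is called at B3LYP-D3(BJ)/def2-SVP, in 74 pairs, the order holds at ωB97M-V/def2-TZVP in 47, turns in none and is too close to call in 27; the count takes in this pair too.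

Turning to a further pair of the class, take the gap at B3LYP-D3(BJ)/def2-SVP as the estimate of the gap at ωB97M-V/def2-TZVP, usually to within 1.4 kcal/mol; a barrier by itself moves by 2.4 kcal/mol in the median, at least twice as far as a gap (0.7 kcal/mol); the 1.4 kcal/mol comes from the spread of the gaps' moves and says nothing of the error of either level.

For this pair the gap's move is 0.9 kcal/mol: within the 1.4 kcal/mol that covers eight cases of ten; the trifluoromethyl member has the lower barrier at B3LYP-D3(BJ)/def2-SVP and at ωB97M-V/def2-TZVP alike: the order holds.

How often such an estimate holds was counted on some computed cases of the class; for further cases it may hold less often.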